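How high is the barrier for `C=[C:7]=[C:1](C)N.C[O:2][CH3:4]>>C=[C:7]([C@@:1](C)(N)[O:2]C)[CH3:4]`, and what does its transition state look like?

The first thing the forecaster thought was that this should be a four-centre addition of the ether across one double bond of the allene. Before following that thought, let us read the drawing together. Partner A is `C[O:2][CH3:4]`, which bears O2 and C4, and partner B is `C=[C:7]=[C:1](C)N`, which bears C1 and C7. In the drawn product C4 is bonded to C7 and O2 to C1, so C4-C7 and O2-C1 form while C4-O2 breaks. C1-C7 drops to a single bond. All of that happens among four atoms: C4, O2, C1 and C7.

Now back to the forecaster, and start with the cost. The forecaster reasoned that the breaking bond would be a strong sigma bond to a saturated carbon, and mistakenly took it to be unpolarised, though C4-O2 is polarised towards oxygen. It reasoned that the methyl would have to pass through a flattened arrangement between oxygen and carbon. It thought the orbitals could not overlap well on both forming ends at once, and it reasoned that no lone pair or pi system would help the transfer. The forecaster argued that the amino group on C1 should lower the cost a little by polarising the pi bond. Even so, the forecaster concluded that this help would leave a costly step. From these thoughts the forecaster inferred a single figure for the barrier.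

Then comes the geometry. The forecaster pictured the methyl roughly midway between the partners. It expected C4-C7 to stay long at the transition state, and it expected O2 to stand close to C1 already. The forecaster mistakenly reasoned that C1 should be electron-rich and draw the oxygen in, though the amino group in fact makes C7, not C1, the electron-rich carbon. It judged the overall energetics to be close to balanced, so the transition state should sit in the middle of the path.

Now we can open the calculation, one item at a time. Unless something else is named, an energy here is an electronic energy at ωB97M-V/def2-TZVP on geometries from B3LYP-D3(BJ)/def2-SVP in the gas phase, and a barrier is counted from the complex of the two partners. The saddle point carries a single imaginary frequency of 752i cm-1. Along the path the bonds change in one stage. The climb comes out as a barrier in electronic energy above the complex of the two partners at ωB97M-V/def2-TZVP//B3LYP-D3(BJ)/def2-SVP in the gas phase that comes to 81.7 kcal/mol. The blind forecast of 55.0 kcal/mol for the barrier in electronic energy above the complex of the two partners at ωB97M-V/def2-TZVP//B3LYP-D3(BJ)/def2-SVP in the gas phase was 26.7 kcal/mol too low. Across the whole step the calculation gives a reaction energy in electronic energy between the minima at the two ends of the path at ωB97M-V/def2-TZVP//B3LYP-D3(BJ)/def2-SVP in the gas phase that comes to -38.4 kcal/mol. At this level, the step between these minima runs further downhill than the near balance that the forecaster expected.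

Next, the frontier orbitals. Partner A has the HOMO of partner A at -7.0 eV at B3LYP-D3(BJ)/def2-SVP and the LUMO of partner A at 1.6 eV at B3LYP-D3(BJ)/def2-SVP. Partner B has the HOMO of partner B at -5.5 eV at B3LYP-D3(BJ)/def2-SVP and the LUMO of partner B at 0.4 eV at B3LYP-D3(BJ)/def2-SVP. Between the two, the gap from the HOMO of partner B to the LUMO of partner A at B3LYP-D3(BJ)/def2-SVP, 7.1 eV, is smaller than the gap from the HOMO of partner A to the LUMO of partner B at B3LYP-D3(BJ)/def2-SVP, 7.4 eV.

Let us measure the bonds, taking the new carbon-carbon bond to begin with. The path ends with C4-C7 measuring 1.51 Å at the product end of the path, and the saddle point has C4-C7 measuring 2.13 Å at the transition state. The forecast of 2.20 Å for C4-C7 was 0.07 Å too long, which counts as a hit. The new bond to oxygen appears in the structures as O2-C1 measuring 1.45 Å at the product end of the path, beside O2-C1 measuring 2.13 Å at the transition state. The forecast of 2.00 Å for O2-C1 was 0.13 Å too short, which counts as a hit. The carbon-oxygen bond of partner A shows C4-O2 measuring 1.41 Å at the reactant end of the path, then C4-O2 measuring 1.92 Å at the transition state. O2-C1 at the transition state, 2.13 Å, is longer than C4-O2, 1.92 Å.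

Lengths are one measure, and electrons give us another. Charges are IAO charges and bond orders are Wiberg bond orders in the IAO basis, at B3LYP-D3(BJ)/def2-SVP. Across the two molecules, partner A has taken up 0.23 e of charge at the transition state, and partner B has given up 0.23 e of charge at the transition state. The optimised structure carries a C4-C7 bond order of 0.45 at the transition state, an O2-C1 bond order of 0.25 and a C4-O2 bond order of 0.48. Alongside these stands a C1-C7 bond order of 1.29. In the motion across the saddle point, C4-C7 makes up 46% of the stretching of the three forming and breaking bonds in the imaginary mode, and C4-O2 makes up 40% of the stretching of the three forming and breaking bonds in the imaginary mode. The remaining share is this: O2-C1 makes up 13% of the stretching of the three forming and breaking bonds in the imaginary mode.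

Finally, we can place the saddle point on the path. C4-C7 stands at 43% of its change in bond order at the transition state, and O2-C1 stands at 28% of its change in bond order. C4-O2 stands at 51% of its change in bond order. C4-O2 is further along than O2-C1 at the transition state. On average the three forming and breaking bonds stand at 41% of their change in bond order at the transition state. The blind forecast that the transition state would be central holds: this is a central transition state.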